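Take the drawing and read off the groups at the reacting atoms: `C[C:8]([O:2][CH2:7][CH3:5])=[O:4]>>[CH2:5]=[CH2:7].C[C:8](=[O:2])[OH:4]`. As drawn, from left to right, this step is an ester pyrolysis (syn elimination of an acid from a carboxylic or carbonic ester). What do you have on the left? You have ethyl acetate, `[CH3:5][CH2:7][O:2][C:8](C)=[O:4]`: O2 bears an acetyl group, in which C8 carries a methyl group and O4 is the carbonyl oxygen. O2 also bears an ethyl group. C7 is its methylene carbon, bonded to O2, and C5 is its methyl carbon, which carries H5 and two other hydrogens. And on the right? You get two molecules: ethene, `[CH2:5]=[CH2:7]`, built on C5 and C7, and acetic acid, `C[C:8](=[O:2])[OH:4]`, with C8 as its acid carbon. Which bonds are gone? H5-C5 breaks, and C7-O2 breaks. Which bond is new? H5-O4 forms: H5 passes from C5 to O4. C5-C7 rises to a double bond, O2-C8 rises to a double bond, and C8-O4 drops to a single bond.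

All energies are electronic energies in the gas phase; the geometries come from B3LYP-D3(BJ)/def2-SVP and stay the same at both levels; reaction energies are differences between the separate, relaxed molecules of the two sides. From B3LYP/def2-SVP to B3LYP-D3(BJ)/def2-SVP this step's reaction energy goes from 19.9 kcal/mol to 23.0 kcal/mol; that is a shift of +3.1 kcal/mol. For this class (220 counted steps), the same change of level shifts the reaction energy by +4.8 kcal/mol in the median, by +3.9 kcal/mol to +6.5 kcal/mol in eight of ten; this step is not among those counted; it lies under that span. For a further step in this class, add 4.8 kcal/mol to the value at B3LYP/def2-SVP, and the result estimates its reaction energy at B3LYP-D3(BJ)/def2-SVP, allowing 1.7 kcal/mol, as far as that span reaches from the median; what the margin covers is the shift's spread among the counted steps, not the error of either level. For this step the rule yields 19.9 kcal/mol plus 4.8 kcal/mol, that is 24.7 kcal/mol; at B3LYP-D3(BJ)/def2-SVP the calculation gives 23.0 kcal/mol, 1.7 kcal/mol away, inside the margin; a step beyond the span's end nearer the median can still lie inside the margin, which is the span's longer side.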